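Which bonds change, and between which labelled atoms, in the step below? The reactant is the silyl amide `C[C:4](=[O:3])[N:5](C)[Si:7](C)(C)C1OCCO1`: N5 carries a methyl group, the carbonyl carbon C4 and Si7, and C4 bears a methyl group and a double bond to O3, which has no further partner. Si7 bears two methyl groups and a ring carbon as well. That ring has five members, three carbons and two oxygens, and the attached carbon lies between the two oxygens. The product is the silyl imidate `C/[C:4]([O:3][Si:7](C)(C)C1OCCO1)=[N:5]\C`, an isomer of the reactant, in which O3 links C4 to Si7 and N5 has two neighbours, C4 and its methyl group. As drawn, from left to right, this step is a 1,3-shift of a silyl group from nitrogen to oxygen. The new bond on the product side is Si7-O3, and the bond that is gone is Si7-N5. C4-O3 drops to a single bond, and N5-C4 rises to a double bond. Both molecules are neutral, with no formal charge on any atom. A reaction energy is the difference between the reactant and the product, each at its lowest located minimum; the two levels differ in how the energy is computed, not in the structures: the geometries are those of B3LYP-D3(BJ)/def2-SVP; the comparison is of electronic energies in the gas phase. The reaction energy of this step is 2.9 kcal/mol at M06-2X/def2-TZVP, 3.6 kcal/mol at ωB97M-V/def2-TZVP, a shift of +0.7 kcal/mol. In this class, with 198 steps counted, the shift has a median of +0.9 kcal/mol, eight of ten from +0.5 kcal/mol to +1.4 kcal/mol; this step is among those counted and lies inside that span. As to a further step of the class, its reaction energy at M06-2X/def2-TZVP plus 0.9 kcal/mol stands for the one at ωB97M-V/def2-TZVP, with a margin of 0.5 kcal/mol, that span's farthest reach from its median; it is the shift's spread that the margin measures: how near either level comes to the true value is another matter. This step by the rule: 2.9 kcal/mol plus 0.9 kcal/mol comes to 3.8 kcal/mol, where ωB97M-V/def2-TZVP gives 3.6 kcal/mol, a gap of 0.2 kcal/mol, inside the margin.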